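`Fc1ccc(-c2cccc[n:4]2)cc1.C[C:8](=[O:7])[O:1][OH:6]`

Next to the reacting nitrogen N4 stands a ring carbon that carries a fluorophenyl group, and the reacting oxygens O1 and O7 sit on an acetyl carbon, C8, which also bears a methyl group: `Fc1ccc(-c2cccc[n:4]2)cc1.C[C:8](=[O:7])[O:1][OH:6]>>Fc1ccc(-c2cccc[n+:4]2[O-:6])cc1.C[C:8]([OH:7])=[O:1]`.

The step drawn here, read from left to right, is an oxidation of a pyridine at nitrogen to its N-oxide by a peracid.

The left side holds two molecules. One is a pyridine: N4 belongs to a six-membered ring, has two ring carbons as neighbours and carries no hydrogen, and the phenyl ring on one of those neighbours has its fluorine para to the junction between the two rings. The other is peracetic acid, in which C8 is doubly bonded to O7 and singly bonded to O1, O1 is bonded to O6, and O6 bears H6. Neither reactant carries a formal charge.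

The right side also holds two molecules. One is the N-oxide of that pyridine, in which N4 bears a formal positive charge and O6, bonded to N4 alone, bears a formal negative charge. The other is acetic acid.

O6 passes from O1 to N4: N4-O6 forms and O6-O1 breaks. H6 passes from O6 to O7: H6-O7 forms and O6-H6 breaks. At C8, the bond C8-O7 drops to a single bond and O1-C8 rises to a double bond. O7, the carbonyl oxygen of the peracid, is the hydroxyl oxygen of the acid, and O1 is its carbonyl oxygen.

Reaction energies are differences between the separate, relaxed molecules of the two sides; both levels are run on one set of geometries, from B3LYP-D3(BJ)/def2-SVP; the energies are electronic, in the gas phase.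

The reaction energy of this step is -23.6 kcal/mol at B3LYP-D3(BJ)/def2-SVP, -22.7 kcal/mol at B3LYP-D3(BJ)/def2-TZVP: the reaction energy shifts by +0.9 kcal/mol.

For this class (58 counted steps), the median shift is +0.9 kcal/mol and eight of ten fall between +0.8 kcal/mol and +1.5 kcal/mol; this step, one of those counted, lies inside that span.

For a further step of this class, add 0.9 kcal/mol to the value at B3LYP-D3(BJ)/def2-SVP, and the result estimates that step's reaction energy at B3LYP-D3(BJ)/def2-TZVP, usually to within 0.6 kcal/mol, that span's farthest reach from its median; the margin is on the shift between the two levels alone, not on how accurate either level is.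

On this step -23.6 kcal/mol plus 0.9 kcal/mol gives -22.7 kcal/mol, which is the value computed at B3LYP-D3(BJ)/def2-TZVP to the tenth.

How often such an estimate holds was counted on some computed cases of the class; for further cases it may hold less often.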